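Which bonds change when this triazine meets this alkyne, and how high is the barrier of the step?

Let us begin with the groups at the reacting atoms, in the reaction as drawn: `c1coc(-[c:4]2nc[cH:7][n:8][n:3]2)n1.c1coc(C[C:2]#[CH:5])n1>>c1coc(C[c:2]2[c:4](-c3ncco3)nc[cH:7][cH:5]2)n1.[N:3]#[N:8]`. The triazine `[cH:7]1cn[c:4](-c2ncco2)[n:3][n:8]1` is a six-membered ring with three nitrogens. C4 carries an oxazole ring, bonded through the oxazole carbon that stands between its oxygen and its nitrogen. C4 also has N3 on one side and the unlabelled ring nitrogen on the other. N3 is bonded to N8, N8 to C7, and C7 bears a hydrogen. In the alkyne `[CH:5]#[C:2]Cc1ncco1`, C5 is the terminal carbon and bears a hydrogen. C2, its partner in the triple bond, bears a methylene group, and this methylene is bonded to a second oxazole ring at the carbon between oxygen and nitrogen.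

As drawn, from left to right, this step is a Diels-Alder reaction of a triazine or pyridazine with an alkyne in which dinitrogen leaves in the same kinetic step.

From the saddle point the path followed at this level leads down to the aromatic ring and dinitrogen and passes the bicyclic adduct's geometry without stopping at a minimum.

Two bonds form: C7-C5 and C4-C2. Two bonds break: C7-N8 and N3-C4. N3 and N8 leave the ring as `N#N`. What is new in `[cH:7]1cn[c:4](-c2ncco2)[c:2](Cc2ncco2)[cH:5]1` is a six-membered pyridine ring, in which C4 and C7 are now bonded to C2 and C5. C2 bears the oxazolylmethyl group, C4 keeps its oxazole ring, and C5 and C7 each bear a hydrogen.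

Counted from the separated molecules: electronic energies, gas phase, geometries from B3LYP-D3(BJ)/def2-SVP throughout.

At B3LYP-D3(BJ)/def2-SVP this step's barrier is 15.6 kcal/mol, at B3LYP-D3(BJ)/def2-TZVP 20.5 kcal/mol: a move by +4.9 kcal/mol.

That move has a median of +3.5 kcal/mol in its class (296 steps computed alike) and runs from +2.7 kcal/mol to +5.0 kcal/mol in eight of ten: this step lies inside that span.

Take the barrier at B3LYP-D3(BJ)/def2-SVP of a next step computed alike and add the median of its class; the barrier at B3LYP-D3(BJ)/def2-TZVP should lie within 1.5 kcal/mol of that: no fewer than eight of ten counted steps lay within the allowance.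

This step's own barriers, 15.6 kcal/mol at B3LYP-D3(BJ)/def2-SVP and 20.5 kcal/mol at B3LYP-D3(BJ)/def2-TZVP, differ by 4.9 kcal/mol; counting the median in, the sum is 19.1 kcal/mol, the distance 1.4 kcal/mol: within the allowance.

This step does not belong to the 296 steps counted.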